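Which bond moves first in this step, and which one waits? I write the reaction down and read it: `C[C:7](C)=[CH2:3].O=[N+]([O-])c1cccc([C:9](=[O:2])[O:4][OH:5])c1>>C[C:7]1(C)[CH2:3][O:5]1.O=[N+]([O-])c1cccc([C:9]([OH:2])=[O:4])c1`. As drawn, from left to right, this step is an epoxidation of an alkene by a peracid (the Prilezhaev reaction). Partner A is `[CH2:3]=[C:7](C)C`, which bears C3 and C7, and partner B is `[O:2]=[C:9]([O:4][OH:5])c1cccc([N+](=O)[O-])c1`, which bears O2, O4, O5, H5 and C9.

I start with partner A. C3 and C7 are joined by a double bond. C3 is a bare methylene end, and C7 carries two methyl groups. Now partner B. O5 sits between O4 and H5. C9 carries O2 by a double bond and O4 by a single bond, and the ring on C9 also bears a nitro group.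

Now the products. One of them holds a three-membered ring. In it O5 is bonded to both C3 and C7. In the other, the former H5 sits on O2. So C3-O5, C7-O5 and H5-O2 form, and O5-H5 and O5-O4 break. I commit to that list. Three bonds form and two break. Do they go in one event, or in several?

The path has a single stage. That leaves the geometry of the one saddle point. The optimised structure has C3-O5 at 2.09 Å and C7-O5 at 2.18 Å and H5-O2 at 1.67 Å and O5-H5 at 1.00 Å and O5-O4 at 1.80 Å at the transition state. I set the start beside it, with an O5-O4 distance of 1.42 Å at the reactant end of the path and an O5-H5 distance of 0.99 Å.

How far has each bond come? The bond orders are of Wiberg's kind, in the IAO basis and the charges are IAO charges, at B3LYP-D3(BJ)/def2-SVP. Does O5 reach C3 and C7 evenly? The bond order of C3-O5 at the transition state, 0.31, is larger than that of C7-O5, 0.22. For those two carbon-oxygen bonds, C3-O5 has made 33% of its change in bond order at the transition state, and C7-O5 has made 24% of its change in bond order. On the peroxide side, O5-O4 has made 44% of its change in bond order, and O5-H5 has made 7% of its change in bond order. And the bond to O2? H5-O2 has made 13% of its change in bond order.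

Now my opening question gets its answer. Along the path O5-H5 lags behind O5-O4. Along the path O5-O4 changes before H5-O2. Along the path H5-O2 and O5-H5 change together. Where does this point lie between the two ends? The several forming and breaking bonds have made 24% of their change in bond order on average at the transition state, and the transition state is early.

Which partner gives electrons? Partner A has given up 0.34 e of charge at the transition state. Where does that charge land? On O4 I read -0.16 e on O4 at the reactant end of the path, and then -0.34 e on O4 at the transition state.

Energies come next. Energies are given in free energy (low modes after Grimme, 1 atm) at ωB97M-V/def2-TZVP//B3LYP-D3(BJ)/def2-SVP in the gas phase, unless something else is named, and a barrier is counted from the complex of the two partners. I look at the frontier orbitals, and the gap from the HOMO of partner B to the LUMO of partner A at B3LYP-D3(BJ)/def2-SVP, 8.5 eV, is larger than the gap from the HOMO of partner A to the LUMO of partner B at B3LYP-D3(BJ)/def2-SVP, 3.7 eV. What does it cost to bend each partner into shape? The electronic distortion energy of partner B at B3LYP-D3(BJ)/def2-SVP in the gas phase, 24.4 kcal/mol, is larger than that of partner A, 1.1 kcal/mol. Does the bill balance? The 1.1 kcal/mol of electronic energy to distort partner A, the 24.4 kcal/mol of electronic energy to distort partner B and the electronic interaction energy of -17.5 kcal/mol between them add up to the barrier of 8.0 kcal/mol in electronic energy above the separated molecules at B3LYP-D3(BJ)/def2-SVP in the gas phase.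

How high is the barrier? The climb comes out as a barrier in free energy (low modes after Grimme, 1 atm) above the complex of the two partners at ωB97M-V/def2-TZVP//B3LYP-D3(BJ)/def2-SVP in the gas phase that comes to 23.6 kcal/mol. Where does the step end? It closes with a -55.3 kcal/mol reaction energy in free energy (low modes after Grimme, 1 atm) between the minima at the two ends of the path at ωB97M-V/def2-TZVP//B3LYP-D3(BJ)/def2-SVP in the gas phase.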